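Faced with `Fc1cccc(-c2cccc[n:6]2)c1.[CH2:3]1[O:1][O:5]1>>Fc1cccc(-c2cccc[n+:6]2[O-:1])c1.[CH2:3]=[O:5]`, the forecaster thought of the nitrogen lone pair attacking O1 along the line of the oxygen-oxygen bond. The step drawn here, read from left to right, is an oxidation of a pyridine at nitrogen to its N-oxide by a dioxirane. Partner A is `Fc1cccc(-c2cccc[n:6]2)c1`, which bears N6, and partner B is `[CH2:3]1[O:1][O:5]1`, which bears O1, C3 and O5.

I read the drawing before anything else. Partner B is a ring of three atoms. Partner A carries an aryl group on the carbon next to its nitrogen, and that aryl group carries a fluorine. One bond forms and two break. N6-O1 is the new bond. O1-O5 breaks. O1-C3 breaks. O5 and C3 stay joined, and O5-C3 rises to a double bond.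

Now I follow the forecaster's reasoning, one step at a time. The forecaster reasoned that the weak oxygen-oxygen bond and the new carbonyl should make the step strongly downhill. It reasoned that such a step should have an early transition state. The forecaster argued that O1-O5 would carry the electron flow and would stretch substantially. O1-C3 was expected to stay close to its ring value. The forecaster judged that the aryl group and its fluorine would raise the barrier somewhat. It thought the parent dioxirane would be an especially reactive oxidant and the pyridine nitrogen a good nucleophile. From this balance the forecaster inferred a value for the barrier.

I set the forecast aside and open the calculation. I want the saddle point itself before I want any energy. The saddle point has a single imaginary frequency of 472i cm-1. The path has a single stage.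

I will take the bonds one at a time, and I start with O1-O5. The intact ring has O1-O5 measuring 1.50 Å at the reactant end of the path. The optimised structure of the transition state has O1-O5 measuring 1.96 Å at the transition state. The forecast of 1.85 Å for O1-O5 was 0.11 Å too short, which counts as a hit.

Now O1-C3, the other bond of the same oxygen. The intact ring has O1-C3 measuring 1.38 Å at the reactant end of the path. The saddle point then has O1-C3 measuring 1.47 Å at the transition state. The forecast of 1.48 Å for O1-C3 was 0.01 Å too long, which counts as a hit.

That leaves the bond being made. The path carries it from N6-O1 measuring 1.76 Å to N6-O1 measuring 1.27 Å at the product end of the path.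

Lengths alone will leave me unsure how far each bond has come, so I need a second measure. For that, by bond order is meant the Wiberg bond order in the IAO basis, by charge the IAO charge, at B3LYP-D3(BJ)/def2-SVP. I compare the two breaking bonds directly: the bond order of O1-C3 at the transition state, 0.81, is larger than that of O1-O5, 0.42. I put each on a scale from start to finish. O1-O5 has made 57% of its change in bond order at the transition state. O1-C3 has made 16% of its change in bond order. Along the path O1-O5 changes before O1-C3. For the new bond, N6-O1 has made 42% of its change in bond order at the transition state. I take the mean of the three: the three forming and breaking bonds have made 38% of their change in bond order on average. The step has a synchronicity of 0.71 at the transition state. On the look of the transition state: the blind forecast that the transition state would be early holds: the transition state is early.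

Where does the charge go? N6 starts with a charge of -0.29 e on N6 at the reactant end of the path and stands at a charge of -0.01 e on N6 at the transition state. O5 starts with a charge of -0.24 e on O5 at the reactant end of the path and stands at a charge of -0.49 e on O5 at the transition state. I count it by molecule too: partner A has given up 0.50 e of charge at the transition state, and partner B has taken up 0.50 e of charge at the transition state. Among the frontier orbitals, the gap from the HOMO of partner A to the LUMO of partner B at B3LYP-D3(BJ)/def2-SVP, 5.7 eV, is smaller than the gap from the HOMO of partner B to the LUMO of partner A at B3LYP-D3(BJ)/def2-SVP, 6.0 eV.

I turn to energies, and here the level is ωB97M-V/def2-TZVP//B3LYP-D3(BJ)/def2-SVP in the gas phase, energies are told in electronic energy and a barrier is measured from the separated molecules, save where something else is named. The step as a whole comes with a -25.2 kcal/mol reaction energy in electronic energy between the separate, relaxed molecules of the two sides at ωB97M-V/def2-TZVP//B3LYP-D3(BJ)/def2-SVP in the gas phase. I split the climb into what each partner pays and what the pair gets back: the 2.7 kcal/mol of electronic energy to distort partner A, the 34.8 kcal/mol of electronic energy to distort partner B and the electronic interaction energy of -27.9 kcal/mol between them add up to the barrier of 9.6 kcal/mol in electronic energy above the separated molecules at B3LYP-D3(BJ)/def2-SVP in the gas phase.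

What remains is the barrier itself, so I line up the levels. On the geometries optimised at B3LYP-D3(BJ)/def2-SVP, the saddle point's and those of the minima on both sides, the barrier in electronic energy above the separated molecules in the gas phase comes to 9.6 kcal/mol at B3LYP-D3(BJ)/def2-SVP, 14.0 kcal/mol at B3LYP/6-31G(d), 20.6 kcal/mol at M06-2X/6-311+G(d,p), 23.3 kcal/mol at M06-2X/6-31G(d) and 20.5 kcal/mol at ωB97M-V/def2-TZVP. The blind forecast of 12.0 kcal/mol for the barrier in electronic energy above the separated molecules at ωB97M-V/def2-TZVP//B3LYP-D3(BJ)/def2-SVP in the gas phase was 8.5 kcal/mol too low.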